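In the cyclic ketone of `Cl[C:7]1=[C:8](c2ccncc2)[CH2:3][C:6](=[O:9])[CH2:4]1>>[O+:9]#[C-:6].Cl[C:7](=[CH2:4])[C:8](c1ccncc1)=[CH2:3]`, a chlorine atom sits on C7 and a pyridine ring on C8, and these two carbons share the ring's carbon-carbon double bond. The pyridine ring is attached through the carbon opposite its nitrogen. The step drawn here, read from left to right, is a cheletropic loss of carbon monoxide from a cyclic ketone to a diene. The ketone ring has five atoms: C6, C3, C8, C7 and C4. The carbonyl carbon C6 bears O9 and is flanked by two methylene groups, C3 and C4, each carrying two hydrogens. C3 is bonded to C8, the carbon with the pyridine ring, and C4 is bonded to C7, the carbon with the chlorine. The methylene carbons carry no substituent, and C6 bears nothing beyond O9 and its two ring neighbours. Two bonds break, C4-C6 and C3-C6. These are both ring bonds of the carbonyl carbon, so C6 departs with O9 in one small molecule, carbon monoxide. It is drawn with a triple bond between C6 and O9, a formal negative charge on C6 and a formal positive charge on O9. The other product is an open chain of four carbons in which C4-C7 rises to a double bond, C8-C3 rises to a double bond, and C7-C8 drops to a single bond. C3 and C4 are now terminal methylene ends, while C7 keeps the chlorine and C8 keeps the pyridine ring. Gas phase, electronic energies, barriers from the reactant at its lowest located minimum; the geometries come from B3LYP-D3(BJ)/def2-SVP. At B3LYP-D3(BJ)/def2-SVP this step's barrier is 56.2 kcal/mol, at B3LYP-D3(BJ)/def2-TZVP 52.2 kcal/mol: a move by -4.0 kcal/mol. Its class, 378 steps computed alike, has a median of -3.5 kcal/mol for that change, with eight of ten from -4.0 kcal/mol to -2.7 kcal/mol: this step lies at the lower edge of that span. A next step of this class computed alike: its barrier at B3LYP-D3(BJ)/def2-SVP plus the class's median, give or take 0.8 kcal/mol, is what to expect at B3LYP-D3(BJ)/def2-TZVP: it held in eight of ten or more of these steps. For this step too the sum came within the allowance: 52.7 kcal/mol, 0.5 kcal/mol from its barrier at B3LYP-D3(BJ)/def2-TZVP.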